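Where, on the road from the two partners to the product, does the saddle point of this step stand? We start with the drawing: `[O-][N+:4]([O-])=[C:5]1CCCC1.C1CC([CH:2]=[O:9])C1>>O=[N+:4]([O-])[C:5]1([C@H:2](C2CCC2)[O-:9])CCCC1`. As drawn, from left to right, this step is an addition of a nitronate to an aldehyde, the carbon-carbon step of the Henry reaction. Partner A is `[O-][N+:4]([O-])=[C:5]1CCCC1`, which bears N4 and C5, and partner B is `[O:9]=[CH:2]C1CCC1`, which bears C2 and O9.

Let us read the structures slowly. Partner A is built on a five-membered carbon ring, and partner B on a four-membered one. In partner A, C5 is a ring atom with a double bond to N4. N4 bears a formal positive charge, and each of its two oxygens bears a formal negative one. In partner B, C2 is the aldehyde carbon: it carries one hydrogen, has a double bond to O9, and is joined to a carbon of the small ring.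

Now the right-hand side of the board. C5 holds N4, C2 and its two ring neighbours, while C2 holds O9, its hydrogen and the small ring. As drawn, one bond forms, C5-C2, and none breaks. C5-N4 drops to a single bond, C2-O9 drops to a single bond, and the bond from N4 to one of its oxygens rises to a double bond. The formal negative charge on the product stands on O9.

That leaves us with open questions. How long is C5-C2 at the top of the path? What has happened to the two bonds next to it? Which partner gives up charge on the way up? And what does it cost to bend each partner into shape?

Turning to the transition state, the optimised structure shows a C5-C2 distance of 1.95 Å at the transition state, and the other end of the path has a C5-C2 distance of 1.65 Å at the product end of the path. By bond order is meant the Wiberg bond order in the IAO basis, by charge the IAO charge, at B3LYP-D3(BJ)/ma-def2-SVP (with p functions on hydrogen). With that meaning agreed, how far has each bond come? The three bonds stand at C5-C2 with a bond order of 0.51 at the transition state, C5-N4 with a bond order of 1.11 and C2-O9 with a bond order of 1.41. In terms of progress, C5-C2 has covered 61% of the way to its product bond order. On the road we asked about, the saddle point is late. Does the path pause anywhere on its way? The path has a single stage.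

Next, the flow of charge between the two molecules. Partner A has given up 0.48 e of charge at the transition state, and partner B has taken up 0.48 e of charge at the transition state.

We are ready for energies. Unless something else is named, barriers are counted from the complex of the two partners and given in free energy (low modes after Grimme, 1 atm), in a conductor-like polarizable continuum model of dimethyl sulfoxide, at ωB97M-V/def2-TZVP//B3LYP-D3(BJ)/ma-def2-SVP (with p functions on hydrogen); the geometries were optimised in that medium too. How high is the climb? The calculation gives a 12.0 kcal/mol barrier at ωB97M-V/def2-TZVP//B3LYP-D3(BJ)/ma-def2-SVP (with p functions on hydrogen) in a conductor-like polarizable continuum model of dimethyl sulfoxide, in free energy (low modes after Grimme, 1 atm), above the complex of the two partners.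

Now the bill for bending each partner into shape. In the calculation, the electronic distortion energy of partner B at B3LYP-D3(BJ)/ma-def2-SVP (with p functions on hydrogen) in a conductor-like polarizable continuum model of dimethyl sulfoxide, 15.6 kcal/mol, is larger than that of partner A, 12.4 kcal/mol. The 12.4 kcal/mol of electronic energy to distort partner A, the 15.6 kcal/mol of electronic energy to distort partner B and the electronic interaction energy of -25.1 kcal/mol between them add up to the barrier of 2.9 kcal/mol in electronic energy above the separated molecules at B3LYP-D3(BJ)/ma-def2-SVP (with p functions on hydrogen) in a conductor-like polarizable continuum model of dimethyl sulfoxide.

Where does the step end? Between its two ends, we find a reaction energy of 7.4 kcal/mol at ωB97M-V/def2-TZVP//B3LYP-D3(BJ)/ma-def2-SVP (with p functions on hydrogen) in a conductor-like polarizable continuum model of dimethyl sulfoxide, in free energy (low modes after Grimme, 1 atm), between the minima at the two ends of the path.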